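Start with what the drawing settles, since nothing else can be trusted yet. The alkene `C/[CH:2]=[CH:9]\C1CCC1` has a methyl group on C2 and a cyclobutyl group on C9, with one hydrogen on each of these two carbons and the two groups cis across the double bond. Its partner `[CH:1]#[N+:8][NH-:4]` is a chain of three atoms: C1 at one end with a single hydrogen, N8 in the middle with a formal positive charge, and N4 at the other end with a hydrogen and a formal negative charge.

What has to be known next is which alkene carbon meets which end of that chain. Two answers exist. Path 2 is `[CH:1]#[N+:8][NH-:4].C/[CH:2]=[CH:9]\C1CCC1>>C[C@H:2]1[NH:4][N:8]=[CH:1][C@H:9]1C1CCC1`: here C1-C9 forms and N4-C2 forms. Path 1 is `[CH:1]#[N+:8][NH-:4].C/[CH:2]=[CH:9]\C1CCC1>>C[C@H:2]1[CH:1]=[N:8][NH:4][C@H:9]1C1CCC1`: here C1-C2 forms and N4-C9 forms. Each product holds a ring of five atoms, and in each C2-C9 drops to a single bond and C1-N8 drops to a double bond.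

Can the structures alone choose between the two? The forecaster reasoned that the two alkene carbons would be nearly equivalent electronically. It reasoned that a group on the carbon bonding to C1 would have less room than a group on the carbon bonding to N4. Cyclobutyl should be the larger group, so the forecaster expected that C9 would go opposite N4. The forecaster expected that path 1 would have a lower barrier than path 2.

Here the level is ωB97M-V/def2-TZVP//B3LYP-D3(BJ)/def2-SVP in the gas phase, energies are told in electronic energy and a barrier is measured from the separated molecules, save where something else is named. The blind forecast that path 1 would have the lower barrier does not hold: the barrier in electronic energy above the separated molecules at ωB97M-V/def2-TZVP//B3LYP-D3(BJ)/def2-SVP in the gas phase on path 2, 8.7 kcal/mol, and that on path 1, 8.8 kcal/mol, are about the same.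

What do the two saddle points look like? Path 2 has 2.29 Å for C1-C9 and 2.46 Å for N4-C2 at the transition state of path 2. Path 1 has 2.27 Å for C1-C2 and 2.50 Å for N4-C9 at the transition state of path 1. A distance alone says nothing on progress, so the terms have to be fixed. The bond orders are of Wiberg's kind, in the IAO basis and the charges are IAO charges, at B3LYP-D3(BJ)/def2-SVP. The transition state is early in both paths.

Where does the charge sit on the alkene carbons? The optimised structure of path 2 has -0.15 e on C9 at the transition state of path 2 and -0.12 e on C2. That of path 1 has -0.14 e on C2 at the transition state of path 1 and -0.13 e on C9. And the two ends of the other molecule? The two paths are about the same in the charge on C1 and the charge on N4, all at the transition state.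

With both barriers named, how large is the gap between them? The barrier in electronic energy above the separated molecules at ωB97M-V/def2-TZVP//B3LYP-D3(BJ)/def2-SVP in the gas phase of path 1 and that of path 2 lie 0.1 kcal/mol apart, which counts as about the same. Path 2 and path 1 lie too close to name a winner.

Do the two products stand apart in energy, then? The reaction energy in electronic energy between the separate, relaxed molecules of the two sides at ωB97M-V/def2-TZVP//B3LYP-D3(BJ)/def2-SVP in the gas phase on path 2, -68.3 kcal/mol, and that on path 1, -68.0 kcal/mol, are about the same.

A sceptic should also ask how far the barriers depend on the method. The barrier in electronic energy above the separated molecules at B3LYP-D3(BJ)/def2-SVP in the gas phase on path 2, 5.4 kcal/mol, and that on path 1, 5.2 kcal/mol, are about the same.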